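How does this alkyne add across the ring, and how high is the barrier on the way?

Start with what sits on the atoms that will react. The ring partner is `C[c:7]1[n:11][n:10][cH:1][n:5][n:4]1`, a six-membered ring with four nitrogen atoms and two carbons. C7 carries a methyl group and stands between N4 and N11. C1 carries only a hydrogen and stands between N5 and N10. The other partner is `OC[C:3]#[CH:8]`, whose triple bond joins C3 and C8. C3 carries the hydroxymethyl group, and C8 is the bare terminal carbon with its hydrogen. The step as drawn is `C[c:7]1[n:11][n:10][cH:1][n:5][n:4]1.OC[C:3]#[CH:8]>>C[C@@:7]12[N:11]=[N:10][C@@H:1]([N:5]=[N:4]1)[C:3](CO)=[CH:8]2`. The step drawn here, read from left to right, is a Diels-Alder reaction of an azine with an alkyne. The right-hand side joins C7 to C8 and C1 to C3, so two bonds form. There N4-N5 and N11-N10 are drawn as double bonds, and C3 and C8 stand joined by a double bond.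

What should one expect from these structures alone? The forecaster pictured one concerted pass through a single transition state, with no intermediate on the way. The forecaster reasoned that C1 was the more electrophilic ring carbon. It argued that the methyl group on C7 would donate electron density. C1-C3 should therefore change before C7-C8. The transition state should lie midway between reactants and product. The forecaster judged the alkyne with its alkyl-type substituent to be only weakly activating, and it expected a barrier that also pays for undoing the association of the two partners.

Now we can walk along the path from the reactant end. Energies are given in electronic energy at B3LYP-D3(BJ)/def2-SVP in the gas phase and a barrier is counted from the complex of the two partners, unless something else is named. The charges are IAO charges and the bond orders are of Wiberg's kind, in the IAO basis. Keep your eye on C7-C8 and C1-C3: at 25% of the stretch of the path in which the bonds change, the electronic energy at B3LYP-D3(BJ)/def2-SVP in the gas phase is 16.7 kcal/mol above the complex of the two partners, with C7-C8 at 2.37 Å (bond order 0.15), C1-C3 at 2.39 Å (0.14).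

Where does the transition state lie? The transition state lies at 43% of the stretch of the path in which the bonds change. The blind forecast that the transition state would be central does not hold: early or late is judged here by the bond orders: on average the two forming bonds have come 30% of their way at the transition state (early under 40%, late over 60%), which makes it early; the place on the way, in per cent of the stretch, is a second measure.

How high is that transition state? One answer is a 21.6 kcal/mol barrier in electronic energy above the complex of the two partners at ωB97M-V/def2-TZVP//B3LYP-D3(BJ)/def2-SVP in the gas phase. The path itself carries a 19.6 kcal/mol barrier in electronic energy above the complex of the two partners at B3LYP-D3(BJ)/def2-SVP in the gas phase. The blind forecast of 23.0 kcal/mol for the barrier in electronic energy above the complex of the two partners at B3LYP-D3(BJ)/def2-SVP in the gas phase proved 3.4 kcal/mol too high.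

Do the two new bonds change together or one after the other? C7-C8 reaches half of its change at 56% of the stretch of the path in which the bonds change, and C1-C3 reaches half of its change at 57% of that stretch. C7-C8 and C1-C3 are about equally far along at the transition state. The blind forecast that C1-C3 would change before C7-C8 along the path does not hold: along the path C7-C8 and C1-C3 change together. On the shape of the path, the forecast that the path would run in one stage holds: the path has a single stage.

Then come C7-C8 and C1-C3 once more: at 96% of the stretch of the path in which the bonds change, the electronic energy at B3LYP-D3(BJ)/def2-SVP in the gas phase is 23.6 kcal/mol below the complex of the two partners, with C7-C8 at 1.60 Å (bond order 0.95), C1-C3 at 1.58 Å (0.94). At 96% of that stretch the path is not yet at its end: the energy there lies 11.6 kcal/mol above the minimum at the product end of the path. The calculation finds a reaction energy of -35.2 kcal/mol in electronic energy between the minima at the two ends of the path at B3LYP-D3(BJ)/def2-SVP in the gas phase.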